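Bonds first, on the step as drawn: `[CuH:3]<-1<-2(<-[P](C)(CC[P:5]1(C)C)C)<-[CH2:4]=[CH:1]2C(=O)NC1CCN(CC1)C(c1cc(=O)c2cc(ccc2[nH]1)Cl)=O>>[Cu:3]<-1([C@@H:1]([CH3:4])C(NC2CCN(C(=O)c3cc(=O)c4c([nH]3)ccc(c4)Cl)CC2)=O)<-[P:5](C)(C)CC[P]1(C)C`. As the drawing has it, C4-H3 forms while Cu3-H3 and Cu3-C4 break. The step is the shift of a hydride from copper to the end carbon of a bound alkene. Now read the metal in the drawing. At the start Cu3 carries bis(dimethylphosphino)ethane, and both phosphorus atoms of that ligand, P5 among them, bond to the copper and close a ring with it. The same copper carries H3 and the C1-C4 alkene, held side-on. C1 bears an amide group, and the amide nitrogen leads on through a saturated nitrogen ring to a chlorinated fused ring system. In the end form, C4 is a methyl carbon and C1 is a stereocentre bonded to Cu3, with the amide group still in place.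

The drawing leaves some questions open. Which alkene carbon takes the hydrogen? The direction of addition was set by the drawing and not found by the calculation, and the direction with Cu3 on C4 is not covered here. Does any other part of the molecule get a turn? No other reactive group of the molecule was tested. Which spin state applies? All three points were calculated with paired spins, as a singlet. Both geometries and energies were taken from OrbMol v2 (a neural network potential); OrbMol v2 approximates ωB97M-V/def2-TZVPD, and a small network trained at this level on like steps corrected energies and geometries alike.

Take the moving hydrogen first. Cu3-H3 moves from 1.57 Å at the start to 1.58 Å in the transition structure. At the saddle point C4-H3 is 1.81 Å, at the end 1.09 Å. Then come the contacts that hold the carbon chain and the ligand on the metal. Cu3-C4 stands at 2.06 Å in the transition structure, against 2.08 Å at the start and 2.97 Å at the end. At the end Cu3-C1 measures 2.03 Å. At the transition state Cu3-P5 is 2.33 Å, at the end 2.42 Å. The old alkene bond tells its own part of the path: at the start C1-C4 is 1.38 Å, at the transition state 1.41 Å, at the end 1.52 Å.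

Now for the energies. Counting starts at the starting form, with gas-phase electronic energy. The path crosses a saddle point 4.4 kcal/mol above the start. A single starting conformer stands behind the barrier. The step ends 28.7 kcal/mol below its start. Zero-point energy is missing from the electronic energies, while a hydrogen moves in this step. The earlier and later steps of the cycle were left out.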